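`CO/[CH:3]=[CH:4]/[CH:7]=[CH:5]/C.NC(=O)[CH:8]=[CH2:2]`

How far does the barrier of this reaction depend on the level of theory?

Let us begin with the ring of reacting atoms at the saddle point: it has six atoms, C3, C4, C7, C5, C2 and C8. These atoms come from two molecules, and the step as drawn is `CO/[CH:3]=[CH:4]/[CH:7]=[CH:5]/C.NC(=O)[CH:8]=[CH2:2]>>CO[C@H:3]1[CH:4]=[CH:7][C@@H:5](C)[CH2:2][C@@H:8]1C(N)=O`. As drawn, from left to right, this step is a Diels-Alder reaction.

Read the structures slowly. In `C/[CH:5]=[CH:7]/[CH:4]=[CH:3]/OC` the chain of four carbons runs C3, C4, C7, C5, with a methoxy group on C3 and a methyl group on C5. In `[CH2:2]=[CH:8]C(N)=O` the two carbons C8 and C2 are joined by a double bond, and C8 carries the carbamoyl group. Two bonds form: C5-C2 and C3-C8 are both new. C4-C3, C5-C7 and C2-C8 each drop to a single bond, and C7-C4 rises to a double bond. The product is a ring of six carbons with one double bond left in it. The saddle point in the calculation has the exo shape, with the carbamoyl group as the reference group.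

The saddle point and the minima on both sides were optimised at B3LYP-D3(BJ)/def2-SVP, in the gas phase. Every other level here is a single point on those geometries. That leaves two open questions for you. What does each change of level do to the barrier? And how high is the barrier at each level? Let us take them in that order, and first fix the convention: energies are given in electronic energy at B3LYP-D3(BJ)/def2-SVP in the gas phase and a barrier is counted from the separated molecules, unless something else is named.

Two of the levels keep the functional of the geometry and change the basis set alone. For the first of these, from B3LYP-D3(BJ)/def2-SVP to B3LYP-D3(BJ)/6-31G(d)//B3LYP-D3(BJ)/def2-SVP the barrier, counted from the separated molecules, moves by 0.5 kcal/mol: the two values count as about the same; both barriers are in electronic energy in the gas phase. For the second, from B3LYP-D3(BJ)/def2-SVP to B3LYP-D3(BJ)/def2-TZVP//B3LYP-D3(BJ)/def2-SVP the barrier, counted from the separated molecules, rises by 4.4 kcal/mol; both barriers are in electronic energy in the gas phase.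

The next two levels take other functionals on that second basis set. Here is the first of the pair: from B3LYP-D3(BJ)/def2-SVP to M06-2X/def2-TZVP//B3LYP-D3(BJ)/def2-SVP the barrier, counted from the separated molecules, rises by 5.8 kcal/mol; both barriers are in electronic energy in the gas phase. And here is the other: from B3LYP-D3(BJ)/def2-SVP to PBE0-D3(BJ)/def2-TZVP//B3LYP-D3(BJ)/def2-SVP the barrier, counted from the separated molecules, rises by 1.3 kcal/mol; both barriers are in electronic energy in the gas phase.

One level remains, and it keeps the basis set of the geometry while taking another functional. For this one, from B3LYP-D3(BJ)/def2-SVP to ωB97X-D/def2-SVP//B3LYP-D3(BJ)/def2-SVP the barrier, counted from the separated molecules, rises by 3.8 kcal/mol; both barriers are in electronic energy in the gas phase.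

Now the barriers themselves, in the same order of levels, with the geometry's own level in front. The barrier in electronic energy above the separated molecules in the gas phase, always with the saddle point and the minima on both sides as optimised at B3LYP-D3(BJ)/def2-SVP, comes to 9.7 kcal/mol at B3LYP-D3(BJ)/def2-SVP, 9.2 kcal/mol at B3LYP-D3(BJ)/6-31G(d), 14.1 kcal/mol at B3LYP-D3(BJ)/def2-TZVP, 15.5 kcal/mol at M06-2X/def2-TZVP, 11.0 kcal/mol at PBE0-D3(BJ)/def2-TZVP and 13.5 kcal/mol at ωB97X-D/def2-SVP.

The reaction energies come last, in that same order, running from the two reactants to the ring product. The calculation starts with a reaction energy that comes to -40.7 kcal/mol between the separate, relaxed molecules of the two sides, in electronic energy at B3LYP-D3(BJ)/def2-SVP in the gas phase. Next comes a reaction energy that comes to -40.9 kcal/mol between the separate, relaxed molecules of the two sides, in electronic energy at B3LYP-D3(BJ)/6-31G(d)//B3LYP-D3(BJ)/def2-SVP in the gas phase. Then we have a reaction energy that comes to -32.8 kcal/mol between the separate, relaxed molecules of the two sides, in electronic energy at B3LYP-D3(BJ)/def2-TZVP//B3LYP-D3(BJ)/def2-SVP in the gas phase. The following entry is a reaction energy that comes to -39.6 kcal/mol between the separate, relaxed molecules of the two sides, in electronic energy at M06-2X/def2-TZVP//B3LYP-D3(BJ)/def2-SVP in the gas phase. After it stands a reaction energy that comes to -43.3 kcal/mol between the separate, relaxed molecules of the two sides, in electronic energy at PBE0-D3(BJ)/def2-TZVP//B3LYP-D3(BJ)/def2-SVP in the gas phase. The series closes with a reaction energy that comes to -48.2 kcal/mol between the separate, relaxed molecules of the two sides, in electronic energy at ωB97X-D/def2-SVP//B3LYP-D3(BJ)/def2-SVP in the gas phase.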